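`C[CH:9]=[O:7].C[C@@H:12](N)O>>C[C@H:9]([OH:7])[C@:12](C)(N)O` is the first reaction, and `CC(N)[NH:11][CH3:8].[NH:2]=[CH2:10]>>CC(N)[NH:11][CH2:10][NH:2][CH3:8]` is the second reaction. Which barrier stands higher, that of the aldehyde taking up a carbon-hydrogen bond of the amino alcohol across its carbon-oxygen double bond, or that of the imine slipping into a carbon-nitrogen bond of the diamine, and how does the gap between them compare in electronic energy and in free energy?

The first reaction starts from an aldehyde, `C[CH:9]=[O:7]`, whose carbonyl carbon C9 carries a methyl group and a hydrogen atom and is joined by a double bond to O7. The amino alcohol `C[C@@H:12](N)O` has a carbon atom, C12, that carries four different substituents: a methyl group, an amino group, a hydroxyl group and the hydrogen atom H12. The hydrogens of this reaction sit on the two methyl groups, on C9, on the amino nitrogen, on the hydroxyl oxygen and on C12. C12-H12 breaks. C12-C9 forms, and H12-O7 forms in the same step. C9-O7 drops to a single bond. At the transition state C12, C9, O7 and H12 form a ring of four atoms. The product `C[C@H:9]([OH:7])[C@:12](C)(N)O` has a chain of four carbon atoms, where the starting materials have chains of two. C9 now carries a hydroxyl group made of O7 and the former H12, beside its methyl group and its hydrogen atom. C12 keeps its methyl, amino and hydroxyl groups and holds no hydrogen atom. The carbonyl group is gone, and a new carbon-carbon bond and a new hydroxyl group stand in its place. The drawing gives C12 a defined configuration from the start, and C9 gains one in the product.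

The second reaction starts from a diamine, `CC(N)[NH:11][CH3:8]`, in which a central carbon atom carries a methyl group, a hydrogen atom, an amino group and the nitrogen N11. N11 in turn bears a hydrogen atom and the methyl carbon C8. The imine `[NH:2]=[CH2:10]` has a methylene end, C10, joined by a double bond to N2, and N2 carries a hydrogen atom. C8-N11 breaks. C10-N11 forms, C8-N2 forms in the same step, and C10-N2 drops to a single bond. N11, C8, N2 and C10 form a ring of four atoms at the transition state of this reaction too. The product `CC(N)[NH:11][CH2:10][NH:2][CH3:8]` carries the methylene carbon C10 between N11 and N2, and the methyl group C8 now stands on N2. The double bond of the imine is gone, and a chain that runs from the central carbon through N11, C10 and N2 to C8 stands in its place. The hydrogens of this reaction sit on the two methyl groups, the central carbon, the amino group, N11, N2 and C10, and each of them stays on the atom that carries it at the start.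

The two reactions share a plan. In each, a double bond ends as a single bond, and the two atoms of a bond that breaks end up on the two ends of that former double bond. The first reaction holds oxygen atoms beside its nitrogen atom, while the second reaction holds nitrogen as its only heteroatom. The double bond that changes joins carbon to oxygen in the first reaction and carbon to nitrogen in the second reaction. The atom that moves onto the heteroatom of that double bond is a hydrogen atom in the first reaction, and in the second reaction it is the carbon of a methyl group. Side by side, one or more of the bonds that form or break in the first reaction end at a hydrogen atom, in the second reaction none does; both start from two molecules and end as one; the two are paired because their electronic barriers lie within 5.0 kcal/mol, their heavy atoms within three, they share no molecule and are not of one class.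

All barriers here stand at ωB97M-V/def2-TZVP on geometries from B3LYP-D3(BJ)/def2-SVP in the gas phase; each barrier is counted from the separated molecules. A frequency calculation at B3LYP-D3(BJ)/def2-SVP gives the zero-point and thermal terms; the temperature is 298.15 K. The barrier of the first reaction, kind by kind, in kcal/mol: 76.8 (electronic energy), 75.4 (with zero-point energy), 74.8 (enthalpy), 87.0 (free energy, harmonic, 1 atm), 85.7 (free energy, low modes after Grimme, 1 M). The barrier of the second reaction, kind by kind, in kcal/mol: 72.6 (electronic energy), 73.4 (with zero-point energy), 72.4 (enthalpy), 84.8 (free energy, harmonic, 1 atm), 83.2 (free energy, low modes after Grimme, 1 M). At 298.15 K a move of the standard state from 1 atm to 1 M takes 1.9 kcal/mol (RT ln 24.46) off both free-energy barriers: two molecules become one saddle point in each reaction. Apart from the standard state, the last step moves the first reaction's barrier by about +0.5 and the second's by about +0.3 kcal/mol: the low modes' treatment after Grimme.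

The first reaction's barrier is the higher in both: by 4.2 kcal/mol in electronic energy and by 2.5 kcal/mol in free energy (low modes after Grimme, 1 M), a gap narrower by 1.7 kcal/mol. Zero-point energy changes the first reaction's barrier less the second's by -2.2, the step to enthalpy by +0.4, the step to free energy by -0.2 and the last step by +0.3 kcal/mol; a plus raises the first reaction's barrier against the second's. Of the four steps zero-point energy moves the gap most; among pairs of this kind (a hydrogen at the changing bonds in one reaction alone; both from two molecules to one) chosen as this one is, computed alike, in which one step leads at all, it is that step in 57 of every 100. With zero-point energy the first reaction's barrier changes by -1.4 and the second reaction's by +0.8 kcal/mol: the lower step is the first reaction's. C12-H12 sits on the amino alcohol, at the carbon atom that also bears the methyl, amino and hydroxyl groups. The drawings show eleven bonds to hydrogen at the start of the first reaction and thirteen at the start of the second. Above 2,500 cm-1 the first reaction has eleven modes in the two separate molecules and ten at the saddle point, the second thirteen and thirteen; in both the first count equals the number of bonds to hydrogen atoms; C12-H12, the one bond to hydrogen that breaks in the first reaction, stands beside one such mode that is missing at its saddle point; the second reaction has no bond to hydrogen that breaks and keeps every such mode. The first reaction's zero-point step has -4.2 from the modes above 2,500 cm-1 and +2.8 kcal/mol from all other modes together, the second's +0.3 and +0.5 kcal/mol: the part of the modes above 2,500 cm-1 is the lower in the first reaction. As in 67 of 100 pairs of this kind, the reaction with a hydrogen among the atoms whose bonds form or break has the lower zero-point step; this share is counted over all pairs of the kind, and asks only which zero-point step is the lower. The modes above 2,500 cm-1 are the stretches of the bonds to hydrogen; in the first reaction the hydrogen whose bond breaks has no such stretch at the saddle point, and that stretch's zero-point energy comes off the barrier; all other modes together close again 2.3 kcal/mol of the gap of 4.5 kcal/mol that the modes above 2,500 cm-1 put between the two zero-point steps.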